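Which bonds have to be made and which broken in `CC[N+:3](=[CH2:1])[O-:4].CCS(=O)(=O)[C:8]#[N:2]>>CCS(=O)(=O)[C:8]1=[N:2][CH2:1][N:3](CC)[O:4]1`?

C1-N2 and O4-C8 are the two bonds to make. As drawn, from left to right, this step is a 1,3-dipolar cycloaddition of a nitrone to a nitrile. On the left stands the nitrone `CC[N+:3](=[CH2:1])[O-:4]`: C1 is a methylene carbon with a double bond to N3, and N3 also carries an ethyl group and O4, with a formal positive charge on N3 and a formal negative charge on O4. Its partner is the nitrile `CCS(=O)(=O)[C:8]#[N:2]`, in which C8 has a triple bond to N2 and a single bond to the sulfur of an ethylsulfonyl group; that sulfur carries two oxygens and an ethyl group. On the right stands one molecule, `CCS(=O)(=O)[C:8]1=[N:2][CH2:1][N:3](CC)[O:4]1`, with a five-membered ring that runs C1, N2, C8, O4, N3 and back to C1, and the formal charges of the nitrone are gone. Nothing has to break outright: C1-N3 drops to a single bond, and N2-C8, a triple bond on the left, is a double bond on the right. In the ring, C8 stands between O4 and N2 and bears the ethylsulfonyl group, while the methylene carbon C1 stands between N2 and N3.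

Both levels are run on one set of geometries, from B3LYP-D3(BJ)/def2-SVP; each reaction energy is taken between the separate, relaxed molecules of the two sides; electronic energies in the gas phase are used throughout. The reaction energy of this step is -34.8 kcal/mol at B3LYP-D3(BJ)/def2-SVP, -26.0 kcal/mol at B3LYP-D3(BJ)/def2-TZVP; that is a shift of +8.8 kcal/mol. Among the 67 steps counted for this class, the median shift is +7.3 kcal/mol, with eight of ten between +6.0 kcal/mol and +8.2 kcal/mol; this step, one of those counted, lies over that span. As to a further step of the class, the class's rule gives its reaction energy at B3LYP-D3(BJ)/def2-TZVP as the one at B3LYP-D3(BJ)/def2-SVP plus 7.3 kcal/mol, with a margin of 1.3 kcal/mol (how far the span above reaches from its median); the margin is on the shift between the two levels alone, not on how accurate either level is. For this step the rule yields -34.8 kcal/mol plus 7.3 kcal/mol, that is -27.5 kcal/mol; the value computed at B3LYP-D3(BJ)/def2-TZVP is -26.0 kcal/mol; 1.5 kcal/mol apart, outside the margin.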